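`CCOC(C)(C)[C:5]#[CH:7].C[BH:1]C`

The terminal alkyne carbon C7 bears one hydrogen, its neighbour C5 is joined to a carbon holding two methyl groups and an ethoxy group, and boron B1 bears two methyl groups and the hydrogen H1: `CCOC(C)(C)[C:5]#[CH:7].C[BH:1]C>>CCOC(C)(C)/[CH:5]=[CH:7]/[B:1](C)C`. As drawn, from left to right, this step is a hydroboration of an alkyne by a free monomeric borane, boron and hydrogen adding to one side over four centres. The left side holds two molecules: the alkyne `[CH:7]#[C:5]C(C)(C)OCC` and dimethylborane `C[BH:1]C`. The right side holds one molecule, the alkene `CCOC(C)(C)/[CH:5]=[CH:7]/[B:1](C)C`, with boron on the end carbon of its carbon-carbon double bond. Two bonds are new on the product side: C7-B1 and C5-H1. One bond is gone: B1-H1. H1 passes from B1 to C5. C7-C5 is drawn as a triple bond on the left and as a double bond on the right. In the product, C7 carries B1 and one hydrogen, while C5 carries the former H1 and the carbon with the ethoxy group. B1 is bonded to C7 and two methyl groups. Across C7-C5 as drawn, B1 stands trans to the carbon with the ethoxy group and cis to H1. All energies are electronic energies in the gas phase; one set of geometries, optimised at B3LYP-D3(BJ)/def2-SVP, serves both levels; each reaction energy is taken between the separate, relaxed molecules of the two sides. This step's reaction energy reads -49.9 kcal/mol at B3LYP/def2-SVP and -55.3 kcal/mol at B3LYP-D3(BJ)/def2-SVP; the shift is -5.4 kcal/mol. Among the 104 steps counted for this class, the median shift is -5.3 kcal/mol, with eight of ten between -8.0 kcal/mol and -4.2 kcal/mol; among those counted, this step lies inside that span. As to a further step of the class, take 5.3 kcal/mol off the value at B3LYP/def2-SVP, and the result estimates that step's reaction energy at B3LYP-D3(BJ)/def2-SVP, give or take 2.7 kcal/mol, that span's farthest reach from its median; that margin is on the change of level alone. This step by the rule: -49.9 kcal/mol less 5.3 kcal/mol comes to -55.2 kcal/mol; the calculation at B3LYP-D3(BJ)/def2-SVP has -55.3 kcal/mol; the two values lie 0.1 kcal/mol apart, inside the margin.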